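Start with what is drawn: `C[CH2:2][S:4][S@@:1](CC#N)=[O:7]>>C[CH:2]=[S:4].N#CC[S:1][OH:7]`. What sits on the reacting atoms? C2 carries a methyl group and the hydrogen H2, and it is bonded to S4. S4 has two neighbours, C2 and S1. S1 carries O7 and a methylene group that bears the cyano group. Reading across the arrow, the drawing demands three changes in its single bonds: H2-O7 forms, C2-H2 breaks and S1-S4 breaks. C2-S4 rises to a double bond, and S1-O7 drops to a single bond. The step drawn here, read from left to right, is a syn elimination of a thiosulfinate over five centres, giving a thiocarbonyl compound and a sulfenic acid. At the saddle point the reacting atoms form a ring of five atoms: H2, C2, S4, S1 and O7.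

What has to be known before a barrier for this step means anything? To begin with, the level at which the structures were found. The saddle point and the minima on both sides were optimised at B3LYP-D3(BJ)/def2-SVP in gas phase, and every other level here is a single point on those geometries. Energies are given in electronic energy at B3LYP-D3(BJ)/def2-SVP in the gas phase and a barrier is counted from the reactant at its lowest located minimum, unless something else is named. Two questions stay open. How far does the barrier differ from level to level? And what does it come to at each one?

Take the differences before any barrier. What does a change of level do if the basis set stays as it was?

In electronic energy in the gas phase, the change from B3LYP-D3(BJ)/def2-SVP to B3LYP/def2-SVP//B3LYP-D3(BJ)/def2-SVP lowers the barrier, counted from the reactant at its lowest located minimum, by 1.4 kcal/mol.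

And if the basis set changes while B3LYP with its dispersion term stays?

In electronic energy in the gas phase, the change from B3LYP-D3(BJ)/def2-SVP to B3LYP-D3(BJ)/def2-TZVP//B3LYP-D3(BJ)/def2-SVP raises the barrier, counted from the reactant at its lowest located minimum, by 7.6 kcal/mol.

What remains is a change of functional on that same basis set.

In electronic energy in the gas phase, the change from B3LYP-D3(BJ)/def2-SVP to M06-2X/def2-TZVP//B3LYP-D3(BJ)/def2-SVP raises the barrier, counted from the reactant at its lowest located minimum, by 8.5 kcal/mol.

Now the barriers themselves, in the same order, beginning with the level of the optimisation. Passing the saddle point takes a barrier that comes to 17.9 kcal/mol in electronic energy above the reactant at its lowest located minimum at B3LYP-D3(BJ)/def2-SVP in the gas phase. The next single point gives a barrier that comes to 16.5 kcal/mol in electronic energy above the reactant at its lowest located minimum at B3LYP/def2-SVP//B3LYP-D3(BJ)/def2-SVP in the gas phase. The step then has a barrier that comes to 25.5 kcal/mol in electronic energy above the reactant at its lowest located minimum at B3LYP-D3(BJ)/def2-TZVP//B3LYP-D3(BJ)/def2-SVP in the gas phase. The sequence closes with a barrier that comes to 26.4 kcal/mol in electronic energy above the reactant at its lowest located minimum at M06-2X/def2-TZVP//B3LYP-D3(BJ)/def2-SVP in the gas phase.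

A sceptic still has to ask about the two ends of the step. What separates the reactant from the two products, each relaxed on its own? The calculation finds a reaction energy that comes to 13.6 kcal/mol in electronic energy between the separate, relaxed molecules of the two sides at B3LYP-D3(BJ)/def2-SVP in the gas phase. The next entry is a reaction energy that comes to 6.5 kcal/mol in electronic energy between the separate, relaxed molecules of the two sides at B3LYP/def2-SVP//B3LYP-D3(BJ)/def2-SVP in the gas phase. After it stands a reaction energy that comes to 20.3 kcal/mol in electronic energy between the separate, relaxed molecules of the two sides at B3LYP-D3(BJ)/def2-TZVP//B3LYP-D3(BJ)/def2-SVP in the gas phase. The sequence ends with a reaction energy that comes to 15.3 kcal/mol in electronic energy between the separate, relaxed molecules of the two sides at M06-2X/def2-TZVP//B3LYP-D3(BJ)/def2-SVP in the gas phase.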